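The question is how high the barrier of the step `n1c(nc2cc(ccc2c1Nc1ccc(cc1)C(F)(F)F)-c1c(cccn1)C(F)(F)F)C[N:4](CCC[CH2:1][Br:9])C(C)C>>FC(F)(c1c(-c2ccc3c(nc(nc3c2)C[N+:4]2(C(C)C)[CH2:1]CCC2)Nc2ccc(cc2)C(F)(F)F)nccc1)F.[Br-:9]` stands and how long its two changing bonds are at the saddle point. The forecaster could see the structures and the bonds that change, and it could see no number of the calculation. In kind, the step is a displacement of bromide by an amine of the same chain, which closes a ring. In the reactant, N4 bears an isopropyl group, a four-carbon chain and a methylene link to the fused ring system. C1, the terminal carbon of the chain, carries Br9. N4-C1 forms and C1-Br9 breaks. The product holds a five-membered ring with a positively charged nitrogen, beside a bromide anion.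

The forecaster reasoned that a neutral reactant gives separated charges in the gas phase, and that nothing outside should stabilise the developing ion pair. It expected that cost to raise the barrier. The forecaster thought that bromide as a good leaving group and a primary carbon should moderate the barrier. It also expected the tether to remove most of the positioning cost. It expected the large substituents and the aromatic framework to help spread the positive charge. The forecaster thought that the isopropyl and heteroarylmethyl groups should work against this at the nitrogen, and that the electron-poor ring should slightly lower its nucleophilicity. It expected the ring closure to bend the approach of N4 to C1 away from a straight line, at some cost. The forecaster reasoned that the transition state should be late, with much of the cleavage of C1-Br9 advanced. It expected N4-C1 to stay longer than the final bond, because the ring and the groups on N4 should hinder close approach. It concluded with one figure for the barrier and one length for each changing bond.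

The zero is the starting minimum, with gas-phase electronic energy. The neural network potential OrbMol v2 produced both energies and geometries. The step has a 23.6 kcal/mol barrier. The blind guess of 26.0 kcal/mol for the barrier came out 2.4 kcal/mol too high. The path was followed from a single initial conformer.

Now the forming bond. The calculation returns N4-C1 at 1.54 Å at the product end, and N4-C1 measuring 2.09 Å in the transition state. The guess of 2.02 Å for N4-C1 ended up 0.07 Å too short.

For the bond that breaks, the optimised structures have C1-Br9 of length 1.96 Å at the path's reactant end, and C1-Br9 measuring 2.48 Å in the transition state. The forecast of 2.58 Å for C1-Br9 ended up 0.10 Å too long. The potential was fitted to ωB97M-V with def2-TZVPD.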